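How high is the barrier of this step, and from where do we count it?

Start with the drawing: `C/[N:6]=[CH:2]/[CH:7]=[C:1](/C)[O:4][C:3](C)=O>>C[N:6](/[CH:2]=[CH:7]\[C:1](C)=[O:4])[C:3](C)=O`. On the left, N6 carries a methyl group and is double-bonded to C2. C2 is joined to C7, and C7 is double-bonded to C1. C1 carries a methyl group and O4, and O4 carries C3, the carbon of an acetyl group. Comparing the two sides, N6-C3 forms and O4-C3 breaks. C2-C7 rises to a double bond, and C1-O4 rises to a double bond. N6-C2 and C7-C1 each drop to a single bond.

As drawn, from left to right, this step is a 1,5-shift of an acyl group from oxygen to nitrogen.

From the structures one would expect the nitrogen lone pair to reach C3 through a cyclic arrangement. The forecaster reasoned that neither the imine nitrogen nor the ester carbon would be a strong reaction partner. It expected a tetrahedral-like C3 at the saddle point, with partial charge separation and no solvent to stabilize it. The forecaster concluded that the barrier should lie in the range of other neutral shifts of an acyl group.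

For the whole step, one would expect an enol ester to give way to a methyl ketone and an imine to an amide. The forecaster thought amide stabilization would outweigh ester stabilization. It also expected the product nitrogen to donate through C2 and C7 into the ketone at C1. The forecaster judged that the step should be clearly downhill.

Before any figure we fix the convention: unless something else is named, an energy here is an electronic energy at ωB97M-V/def2-TZVP on geometries from B3LYP-D3(BJ)/def2-SVP in the gas phase, and a barrier is counted from the reactant at its lowest located minimum. The saddle point gives a barrier of 10.7 kcal/mol in electronic energy above the reactant at its lowest located minimum at ωB97M-V/def2-TZVP//B3LYP-D3(BJ)/def2-SVP in the gas phase. On the height, the blind forecast of 28.0 kcal/mol for the barrier in electronic energy above the reactant at its lowest located minimum at ωB97M-V/def2-TZVP//B3LYP-D3(BJ)/def2-SVP in the gas phase lies 17.3 kcal/mol over the calculated value.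

The count can start at another place as well, and the calculation then finds a barrier of 9.6 kcal/mol in electronic energy above the minimum at the reactant end of the path at ωB97M-V/def2-TZVP//B3LYP-D3(BJ)/def2-SVP in the gas phase.

A further question is what the method does to the height: keeping the structures of the saddle point and of the minima on both sides as B3LYP-D3(BJ)/def2-SVP gave them, the barrier in electronic energy above the reactant at its lowest located minimum in the gas phase is 8.2 kcal/mol at B3LYP-D3(BJ)/def2-SVP, 12.4 kcal/mol at B3LYP/6-31G(d), 11.5 kcal/mol at M06-2X/def2-TZVP, 6.8 kcal/mol at PBE0-D3(BJ)/def2-SVP and 10.7 kcal/mol at ωB97M-V/def2-TZVP. Each of the other levels can now be set beside the one that made the geometries. First, set against B3LYP-D3(BJ)/def2-SVP, B3LYP/6-31G(d)//B3LYP-D3(BJ)/def2-SVP raises the barrier, counted from the reactant at its lowest located minimum, by 4.2 kcal/mol, both in electronic energy in the gas phase. Next, set against B3LYP-D3(BJ)/def2-SVP, M06-2X/def2-TZVP//B3LYP-D3(BJ)/def2-SVP raises the barrier, counted from the reactant at its lowest located minimum, by 3.3 kcal/mol, both in electronic energy in the gas phase. Last, set against B3LYP-D3(BJ)/def2-SVP, PBE0-D3(BJ)/def2-SVP//B3LYP-D3(BJ)/def2-SVP lowers the barrier, counted from the reactant at its lowest located minimum, by 1.4 kcal/mol, both in electronic energy in the gas phase.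

Now to where the step leads. The path ends with a reaction energy in electronic energy between the minima at the two ends of the path at ωB97M-V/def2-TZVP//B3LYP-D3(BJ)/def2-SVP in the gas phase that comes to -5.4 kcal/mol. The same two minima give a reaction energy in electronic energy between the minima at the two ends of the path at B3LYP-D3(BJ)/def2-SVP in the gas phase that comes to -6.1 kcal/mol. A third figure is a reaction energy in electronic energy between the separate, relaxed molecules of the two sides at ωB97M-V/def2-TZVP//B3LYP-D3(BJ)/def2-SVP in the gas phase that comes to -7.1 kcal/mol. The blind forecast of -22.0 kcal/mol for the reaction energy in electronic energy between the separate, relaxed molecules of the two sides at ωB97M-V/def2-TZVP//B3LYP-D3(BJ)/def2-SVP in the gas phase lies 14.9 kcal/mol under the calculated value.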